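The ring of atoms in which the bonds change has six members at the saddle point of the step `CO[B:2](OC)[CH2:3]/[CH:7]=[CH:6]/C.FC(F)[CH:8]=[O:9]>>CO[B:2](OC)[O:9][C@@H:8](C(F)F)[C@H:6](C)[CH:7]=[CH2:3]`: B2, C3, C7, C6, C8 and O9, in a boat shape. The step drawn here, read from left to right, is an allylboration of an aldehyde. Two bonds form, C6-C8 and B2-O9, and one breaks, C3-B2. Along the carbon chain, C7-C3 rises to a double bond and C6-C7 drops to a single bond. On the other partner, O9-C8 drops to a single bond. B2 keeps its two methoxy groups throughout and ends with three oxygen atoms around it. C6 keeps its methyl group, C8 keeps its difluoromethyl group, and these two carbon atoms end up directly joined.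

The saddle point and the minima on both sides were optimised at B3LYP-D3(BJ)/def2-SVP in the gas phase, and every other level named below is a single point on those geometries. How high is the barrier of this step at each level? What reaction energy comes with it, and how large is the shift against the geometry's own level?

What follows is electronic energy at B3LYP-D3(BJ)/def2-SVP in the gas phase wherever nothing else is named, with each barrier counted from the separated molecules. For the reference level, the calculation gives the step a 2.5 kcal/mol barrier in electronic energy above the separated molecules at B3LYP-D3(BJ)/def2-SVP in the gas phase. Beside that barrier stands a -52.8 kcal/mol reaction energy in electronic energy between the separate, relaxed molecules of the two sides at B3LYP-D3(BJ)/def2-SVP in the gas phase.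

The first single point gives the step a 12.8 kcal/mol barrier in electronic energy above the separated molecules at B3LYP/6-31G(d)//B3LYP-D3(BJ)/def2-SVP in the gas phase. The two sides of the reaction are separated by a -45.7 kcal/mol reaction energy in electronic energy between the separate, relaxed molecules of the two sides at B3LYP/6-31G(d)//B3LYP-D3(BJ)/def2-SVP in the gas phase. Set against B3LYP-D3(BJ)/def2-SVP, B3LYP/6-31G(d)//B3LYP-D3(BJ)/def2-SVP raises the barrier, counted from the separated molecules, by 10.3 kcal/mol, both in electronic energy in the gas phase.

Computed for the step in the next single point is a 10.6 kcal/mol barrier in electronic energy above the separated molecules at B3LYP-D3(BJ)/def2-TZVP//B3LYP-D3(BJ)/def2-SVP in the gas phase. Its companion number is a -45.9 kcal/mol reaction energy in electronic energy between the separate, relaxed molecules of the two sides at B3LYP-D3(BJ)/def2-TZVP//B3LYP-D3(BJ)/def2-SVP in the gas phase. Set against B3LYP-D3(BJ)/def2-SVP, B3LYP-D3(BJ)/def2-TZVP//B3LYP-D3(BJ)/def2-SVP raises the barrier, counted from the separated molecules, by 8.1 kcal/mol, both in electronic energy in the gas phase.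

Two further single points remain. The step in the first of them has a 3.0 kcal/mol barrier in electronic energy above the separated molecules at M06-2X/6-31G(d)//B3LYP-D3(BJ)/def2-SVP in the gas phase. Its two sides are separated by a -57.1 kcal/mol reaction energy in electronic energy between the separate, relaxed molecules of the two sides at M06-2X/6-31G(d)//B3LYP-D3(BJ)/def2-SVP in the gas phase. Set against B3LYP-D3(BJ)/def2-SVP, M06-2X/6-31G(d)//B3LYP-D3(BJ)/def2-SVP moves the barrier, counted from the separated molecules, by 0.5 kcal/mol, which counts as about the same, both in electronic energy in the gas phase.

The last single point assigns the saddle point a 6.6 kcal/mol barrier in electronic energy above the separated molecules at ωB97X-D/def2-SVP//B3LYP-D3(BJ)/def2-SVP in the gas phase. The reaction as a whole comes to a -53.8 kcal/mol reaction energy in electronic energy between the separate, relaxed molecules of the two sides at ωB97X-D/def2-SVP//B3LYP-D3(BJ)/def2-SVP in the gas phase. Set against B3LYP-D3(BJ)/def2-SVP, ωB97X-D/def2-SVP//B3LYP-D3(BJ)/def2-SVP raises the barrier, counted from the separated molecules, by 4.1 kcal/mol, both in electronic energy in the gas phase.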